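`COC(=O)[C:8]1=[CH:4][CH:9]=[CH:5][CH2:2][S:1]1>>COC(=O)[C:8](/[CH:4]=[CH:9]\[CH:5]=[CH2:2])=[S:1]`

`O=[N+]([O-])c1ccc([C:8]2=[CH:4][CH:9]=[CH:5][CH2:2][S:1]2)cc1>>O=[N+]([O-])c1ccc([C:8](/[CH:4]=[CH:9]\[CH:5]=[CH2:2])=[S:1])cc1`

One class holds both reactions shown: taken from left to right as drawn, either one is a six-electron ring opening of a 2H-thiopyran, in which the bond from sulfur to the saturated ring carbon breaks, to an open-chain thiocarbonyl compound with a cis middle double bond.

One group is swapped between the two drawings, and it hangs on C8: the methoxycarbonyl member carries an ester group there, joined through its carbonyl carbon, while the 4-nitrophenyl member carries a benzene ring, joined through the ring carbon para to the nitro group. The bond changes are the same in both members, and one list covers them. Left-hand side of each: a six-membered ring of one sulfur and five carbons. Going round it: S1, the saturated C2, then C5, C9, C4, C8 and back to S1, with double bonds at C5-C9 and C4-C8. Right-hand side of each: an open chain with sulfur at one end, on C8, and a methylene end at C2. S1-C2 breaks, which opens the ring. C5-C9 drops to a single bond, and C4-C8 drops to a single bond. S1-C8 rises to a double bond, C2-C5 rises to a double bond, and C9-C4 rises to a double bond. The varied group therefore sits directly on an atom whose bonds change, on both sides: on the left C8 is the ring carbon between S1 and C4, on the right it is the thiocarbonyl carbon. C8 is also the neighbour of S1, the sulfur end of the breaking bond.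

Both reaction energies are defined alike: the difference between the reactant and the product, each at its lowest located minimum, with the left-hand side subtracted; the same structures, optimised at B3LYP-D3(BJ)/def2-SVP, are used for both kinds of energy, and the harmonic frequencies come from that level; lower means further towards the negative; at 1.0 kcal/mol or less apart, two reaction energies are too close to call; what is compared throughout is the reaction energy at B3LYP-D3(BJ)/def2-SVP in the gas phase; each free energy is that of ideal gases at 1 atm and 298.15 K.

For the reaction energy in electronic energy the calculation returns 19.2 kcal/mol for the methoxycarbonyl member and 15.2 kcal/mol for the 4-nitrophenyl member; the two differ by 4.0 kcal/mol, with the 4-nitrophenyl member the lower.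

In free energy, 16.5 kcal/mol is computed as the reaction energy of the methoxycarbonyl member, 13.4 kcal/mol as that of the 4-nitrophenyl member; the two differ by 3.1 kcal/mol, with the 4-nitrophenyl member the lower.

The 4-nitrophenyl member's reaction energy less the methoxycarbonyl member's equals the energy of an exchange on paper, in which the 4-nitrophenyl member's reaction runs forwards and the methoxycarbonyl member's backwards.

The shifts from electronic energy to free energy are -2.7 kcal/mol (the methoxycarbonyl member) and -1.8 kcal/mol (the 4-nitrophenyl member); the difference was -4.0 kcal/mol and becomes -3.1 kcal/mol: a change of 0.9 kcal/mol.

Within the class (222 counted pairs from 205 reactions), a reaction energy shifts by 2.8 kcal/mol in the median, a difference by 0.3 kcal/mol (sizes only); eight in ten differences change by 0.6 kcal/mol at most; a lower member is named in electronic energy in 181 pairs; in free energy that member stays lower in 171, gives way in none, and the call is too close in 10; the pairs counted for the class include this pair.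

For a pair of the class that was not counted, estimate the difference in free energy by the one in electronic energy; eight times out of ten the two lie within 0.6 kcal/mol; the lower member stays the lower in 171 of 181 pairs that can be ranked; one reaction energy alone shifts by 2.8 kcal/mol in the median, at least double the 0.3 kcal/mol of a difference; the accuracy of the harmonic treatment is not what these counts test.

In this pair the difference changes by 0.9 kcal/mol, outside the rule's 0.6 kcal/mol; and the 4-nitrophenyl member keeps the lower reaction energy from electronic energy to free energy.

How often such an estimate holds was counted on some computed cases of the class; for further cases it may hold less often.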